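`C1CC1[C:9]([CH:2]=[CH2:7])=[CH2:3].N#C/[CH:6]=[CH:1]/Cl`

Six carbons carry all the change in this step, and at the saddle point they form a ring of six atoms: C7, C2, C9 and C3 from the diene `C=CC(=C)C1CC1`, C6 and C1 from its partner `N#C/C=C/Cl`. With labels the step reads `C1CC1[C:9]([CH:2]=[CH2:7])=[CH2:3].N#C/[CH:6]=[CH:1]/Cl>>N#C[C@H:6]1[CH2:3][C:9](C2CC2)=[CH:2][CH2:7][C@@H:1]1Cl`. C9 bears the cyclopropyl group, C6 the cyano group and C1 the chlorine. The bonds C7-C1 and C3-C6 form. C7-C2 and C9-C3 each drop to a single bond, as does C1-C6, while C2-C9 rises to a double bond. What comes out is the cyclohexene `N#C[C@H]1CC(C2CC2)=CC[C@@H]1Cl`, and the approach found is the endo one.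

The geometries come from B3LYP-D3(BJ)/def2-SVP in the gas phase: the saddle point and the minima on both sides were optimised there, and every other level was applied as a single point to those same structures. As somebody who reads barriers in papers and plans around them, I want to know two things. How far does the number differ when another level looks at this saddle point? And which way does each difference go?

A word on bookkeeping: energies are given in electronic energy at B3LYP-D3(BJ)/def2-SVP in the gas phase, unless something else is named, and a barrier is counted from the separated molecules.

Start by keeping the functional's name and changing the basis set: in electronic energy in the gas phase, the change from B3LYP-D3(BJ)/def2-SVP to B3LYP-D3(BJ)/def2-TZVP//B3LYP-D3(BJ)/def2-SVP raises the barrier, counted from the separated molecules, by 3.7 kcal/mol. Next comes a differently named level: in electronic energy in the gas phase, the change from B3LYP-D3(BJ)/def2-SVP to M06-2X/6-31G(d)//B3LYP-D3(BJ)/def2-SVP raises the barrier, counted from the separated molecules, by 2.4 kcal/mol. Then the third name on the list: in electronic energy in the gas phase, the change from B3LYP-D3(BJ)/def2-SVP to PBE0-D3(BJ)/def2-SVP//B3LYP-D3(BJ)/def2-SVP lowers the barrier, counted from the separated molecules, by 1.6 kcal/mol. The fourth name appears with two basis sets. With one of them, in electronic energy in the gas phase, the change from B3LYP-D3(BJ)/def2-SVP to ωB97X-D/6-311+G(d,p)//B3LYP-D3(BJ)/def2-SVP raises the barrier, counted from the separated molecules, by 6.4 kcal/mol. With the other, in electronic energy in the gas phase, the change from B3LYP-D3(BJ)/def2-SVP to ωB97X-D/def2-TZVP//B3LYP-D3(BJ)/def2-SVP raises the barrier, counted from the separated molecules, by 8.3 kcal/mol.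

Now the barriers themselves, in the same order, beginning with the geometry's own level: on the geometries optimised at B3LYP-D3(BJ)/def2-SVP, the saddle point's and those of the minima on both sides, the barrier in electronic energy above the separated molecules in the gas phase comes to 12.3 kcal/mol at B3LYP-D3(BJ)/def2-SVP, 16.0 kcal/mol at B3LYP-D3(BJ)/def2-TZVP, 14.8 kcal/mol at M06-2X/6-31G(d), 10.7 kcal/mol at PBE0-D3(BJ)/def2-SVP, 18.7 kcal/mol at ωB97X-D/6-311+G(d,p) and 20.7 kcal/mol at ωB97X-D/def2-TZVP.

What does the reaction energy do across the same list? The starting value is a -49.3 kcal/mol reaction energy in electronic energy between the separate, relaxed molecules of the two sides at B3LYP-D3(BJ)/def2-SVP in the gas phase. The change of basis set leads to a -41.9 kcal/mol reaction energy in electronic energy between the separate, relaxed molecules of the two sides at B3LYP-D3(BJ)/def2-TZVP//B3LYP-D3(BJ)/def2-SVP in the gas phase. The second name yields a -54.8 kcal/mol reaction energy in electronic energy between the separate, relaxed molecules of the two sides at M06-2X/6-31G(d)//B3LYP-D3(BJ)/def2-SVP in the gas phase. For the third the calculation gives a -59.3 kcal/mol reaction energy in electronic energy between the separate, relaxed molecules of the two sides at PBE0-D3(BJ)/def2-SVP//B3LYP-D3(BJ)/def2-SVP in the gas phase. The fourth name has a -52.1 kcal/mol reaction energy in electronic energy between the separate, relaxed molecules of the two sides at ωB97X-D/6-311+G(d,p)//B3LYP-D3(BJ)/def2-SVP in the gas phase. Its other basis set ends the list with a -49.3 kcal/mol reaction energy in electronic energy between the separate, relaxed molecules of the two sides at ωB97X-D/def2-TZVP//B3LYP-D3(BJ)/def2-SVP in the gas phase.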